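The ring of atoms in which the bonds change has four members at the saddle point of the step `C=[C:2](C)[CH2:1][NH:8][C:9](C)=O>>[NH:8]=[CH2:1].C=[C:2](C)[C:9](C)=O`. A class here gathers steps in which the same bonds change; in this step a carbon-carbon bond forms, a carbon-carbon bond breaks, a carbon-nitrogen bond breaks and a carbon-nitrogen single bond becomes a double bond; its fellow members are steps that start from one molecule, from two public data sets, recomputed here. In the steps of one class the same bonds change and the same ones share an atom; the members have at most 10 non-hydrogen atoms. The reactant is a secondary amide. N8 carries one hydrogen and joins the methylene carbon C1 to the carbonyl carbon C9. C9 bears the carbonyl oxygen and a methyl group. C1 bears two hydrogens and links N8 to C2, an alkene carbon that carries a methyl group and a double bond to a terminal methylene carbon. The reacting atoms form an open chain in the reactant, running from C2 through C1 and N8 to C9, and the two ends of this chain, C2 and C9, are unbonded as drawn. In the step, C1-C2 breaks and N8-C9 breaks. C1-N8 rises to a double bond, and the new bond C9-C2 forms between the ends of the chain. One molecule gives two. One product is methanimine, `[CH2:1]=[NH:8]`, in which the new double bond joins C1, bearing its two hydrogens, to N8, bearing its one. The other, `C=[C:2](C)[C:9](C)=O`, is a ketone in which C9 bears C2 in place of N8, and C2 bears C9 in place of C1. Both barriers count from the minimum at the reactant end of the path, at B3LYP-D3(BJ)/def2-SVP, with geometries and harmonic frequencies of that level, as an ideal gas at 298.15 K and 1 atm; in this class one molecule passes through the saddle point. To reach a free energy of activation the electronic barrier is corrected for zero-point energy, for thermal enthalpy and, through minus the temperature times its change, for entropy. The electronic barrier of this step, 98.4 kcal/mol, becomes 97.9 kcal/mol in free energy: the correction amounts to -0.5 kcal/mol. Over 151 counted steps of the class: a median correction of -3.0 kcal/mol, -4.1 kcal/mol to -1.5 kcal/mol for four in five; this step's correction lies over that range. To estimate a further step of this class, take 3.0 kcal/mol off its electronic barrier and expect to be within 1.5 kcal/mol, as for at least four in five counted steps. For this step the median correction gives 95.4 kcal/mol, the computed barrier 97.9 kcal/mol: a gap of 2.5 kcal/mol, outside the margin.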